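What could the forecaster see? The structures, the bonds that change, the level, the medium. What could it not see? Any number of the calculation. I begin with the same view.

The step is this: `C(COc1ccc(OC)cc1)N[c:9]1[cH:7][c:1](ccc1[N+](=O)[O-])N1CCN(C)CC1.[CH3:2]>>c1(OCCN[C:9]2[C@H:7]([CH3:2])[C:1](N3CCN(C)CC3)=CC=C2[N+]([O-])=O)ccc(cc1)OC`.

As drawn, the step is an attack of a small carbon radical on a carbon of a six-membered aromatic ring.

I read the drawing. C7 carries a hydrogen and stands between C9 and C1. C9 bears the secondary amino nitrogen. C1 bears a piperazine nitrogen. The nitro group sits on the other ring neighbour of C9. One bond forms: C7-C2, to the methyl radical. In the product, C9-C7 and C7-C1 are drawn as single bonds.

Now I follow the forecaster. It reasoned that the main cost would be the loss of the aromatic ring. It reasoned that the new bond would pay part of that cost. The forecaster thought the odd electron would spread over C9, C1 and the ring carbon para to C7. It argued that both nitrogens should feed lone-pair density into that electron. It thought the nitro group would give less spin stabilisation, but that its pull on the ring should aid a mildly nucleophilic radical. It judged that the stabilised radical should bring the electronic barrier below that of a plain benzene ring. It reasoned that joining two species into one would add a free-energy charge from lost translational and rotational entropy. It concluded that the free energy barrier would combine those two parts.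

On the geometry, the forecaster reasoned that a step exothermic in electronic terms should have an early transition state. It judged that C7-C2 should lie near the distance it expected for methyl additions to aromatic rings.

Now the calculation.

Energies are gas-phase free energy (Grimme's treatment of low modes, 1 atm and 298 K), counted from the separate molecules.

Geometries and energies rest on a neural network potential, OrbMol v2.

How high is the climb? The computation gives a 17.1 kcal/mol barrier. The path was traced from one initial conformer.

The blind forecast of 16.0 kcal/mol for the barrier turned out 1.1 kcal/mol too low.

This step carries a -6.5 kcal/mol reaction energy, between the isolated, relaxed molecules of both sides.

I turn to the ring bonds around C7. The optimised structures give C9-C7 of length 1.40 Å in the path's first minimum and a C7-C1 distance of 1.39 Å at the start of the path. Next stand a C9-C7 distance of 1.42 Å at the saddle and a C7-C1 distance of 1.41 Å at the transition state. Then come a C9-C7 distance of 1.52 Å at the path's product end and a C7-C1 distance of 1.51 Å at the product end.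

The new bond gives a C7-C2 distance of 1.54 Å at the end of the path. I go to the saddle point for the number I want, and there I find C7-C2 of length 2.23 Å in the transition state.

The guess of 2.30 Å for C7-C2 lay 0.07 Å too long. The potential was trained to match ωB97M-V in def2-TZVPD. To match DFT on similar steps, the energy of the separated reactants was raised by four tenths of a kcal/mol.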